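The bonds to be made and broken are read from `CC(=O)N(C)[C:4](=[CH2:6])[CH-:1][N+:3]#[C:9]C>>CC(=O)N(C)[C:4]1=[CH:1][N:3]=[C:9](C)[CH2:6]1`: C9-C6 is made, and none is broken. The step drawn here, read from left to right, is a 1,5-electrocyclisation of a C-vinyl nitrile ylide. The reactant is neutral overall and carries two formal charges, a negative one on C1 and a positive one on N3. These two atoms are bonded to each other. C1 bears one hydrogen and is joined to C4. C4 is doubly bonded to C6, a terminal methylene carbon with two hydrogens, and also bears the amide nitrogen, which carries a methyl group and an acetyl group. N3 is triply bonded to C9, and C9 bears a methyl group. The five reacting atoms thus form a chain, running C6, C4, C1, N3, C9, with C6 and C9 at its two ends. The amide nitrogen with its two substituents stands outside that chain, and so does the methyl group on C9. No hydrogen moves from one atom to another. The new bond C9-C6 joins the two ends of the chain. C1-C4 rises to a double bond. C4-C6 drops to a single bond. C9-N3, a triple bond in the reactant, is a double bond in the product. The product is a five-membered ring of C4, C1, N3, C9 and C6, free of formal charges. In it C6 is a methylene carbon bonded to both C4 and C9, C4 still bears the amide nitrogen, and C9 still bears its methyl group. Electronic energies in the gas phase, barriers from the reactant at its lowest located minimum; both levels on geometries from B3LYP-D3(BJ)/def2-SVP. -0.6 kcal/mol: by so much this step's barrier moves from B3LYP-D3(BJ)/def2-SVP, 11.1 kcal/mol, to B3LYP-D3(BJ)/def2-TZVP, 10.5 kcal/mol. In its class, 66 steps computed alike, the same change comes to -0.7 kcal/mol in the median and to between -1.2 kcal/mol and -0.5 kcal/mol in eight of ten: this step lies inside that span. The barrier at B3LYP-D3(BJ)/def2-SVP with the class's median added came within 0.5 kcal/mol of the barrier at B3LYP-D3(BJ)/def2-TZVP in eight of ten or more of these steps: allow for as much on a next step of the class. For this step the sum is 10.4 kcal/mol and the barrier at B3LYP-D3(BJ)/def2-TZVP 10.5 kcal/mol: 0.1 kcal/mol apart, within the allowance; without the median added the miss is 0.6 kcal/mol; this step is one of the 66 steps counted.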